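`C=C([C:1](C)=[C:3]=[CH2:7])[N:5](C)C`

A dimethylamino group and the methyl-bearing end C1 of an allene sit on one and the same carbon, which also carries a terminal methylene group by a double bond: `C=C([C:1](C)=[C:3]=[CH2:7])[N:5](C)C>>C=C1[C-:1](C)[C:3](=[CH2:7])[N+:5]1(C)C`. A class here gathers steps in which the same bonds change; in this step a carbon-nitrogen bond forms and a carbon-carbon double bond becomes a single bond; its fellow members are steps that start from one molecule, from a public data set, recomputed here. In the steps of one class the same bonds change and the same ones share an atom; the members have at most 10 non-hydrogen atoms. The reactant is a single open-chain molecule, neutral as drawn. C1 bears a methyl group and is double-bonded to C3, the central carbon of the allene, and C3 is double-bonded in turn to the methylene end C7. C3 carries no substituent beyond these two carbons. N5 is a neutral nitrogen with three single bonds, two to methyl groups and one to the carbon that also holds C1, and it stands three bonds away from C3 along the chain. N5-C3 forms. C3-C1 drops to a single bond. The product contains a four-membered ring made of one nitrogen and three carbons. In it, N5 bears four single bonds and a formal positive charge, C1 bears its methyl group and a formal negative charge, and C3 is bonded to N5, C1 and C7. The geometries come from B3LYP-D3(BJ)/def2-SVP; the barriers, electronic energies in the gas phase, count from the minimum at the reactant end of the path. -0.8 kcal/mol: by so much this step's barrier moves from B3LYP/def2-SVP, 33.2 kcal/mol, to B3LYP-D3(BJ)/def2-SVP, 32.4 kcal/mol. The class's own record, 96 steps computed alike: a median move of -0.4 kcal/mol, eight of ten from -1.3 kcal/mol to +0.4 kcal/mol: this step lies inside that span. In the median the class hardly moves, by -0.4 kcal/mol: what matters is the allowance; the barrier at B3LYP-D3(BJ)/def2-SVP of a next step computed alike is estimated by its barrier at B3LYP/def2-SVP with the class's median added, give or take 0.9 kcal/mol: in the class itself that held for eight of ten or more of the steps. This step's own two misses: 0.8 kcal/mol with nothing added, 0.4 kcal/mol with the median added (32.8 kcal/mol against 32.4 kcal/mol); the second is within the allowance. This step belongs to the 96 steps counted.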